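`C[N:2]=[N+:6]=[N-:3].C[C:9]#[C:4]C(F)F`

The question is what exchanging the methyl group on N2 of an azide for a 3-nitrophenyl group does to its cycloaddition with the alkyne `CC#CC(F)F`: to the barrier, and to the transition state.

The two azides are `CN=[N+]=[N-]` and `[N-]=[N+]=Nc1cccc([N+](=O)[O-])c1`. As drawn, the 3-nitrophenyl member runs `O=[N+]([O-])c1cccc([N:2]=[N+:6]=[N-:3])c1.C[C:9]#[C:4]C(F)F>>C[c:9]1[n:2](-c2cccc([N+](=O)[O-])c2)[n:6][n:3][c:4]1C(F)F`, and the methyl member differs in the group on N2 and in nothing else. C9 carries a methyl group and C4 a difluoromethyl group. N2-C9 and N3-C4 form in the same step. The product holds a ring of five atoms: N2, N6, N3, C4 and C9. The group that varies sits directly on N2, an atom that gains a bond, and the nitro group stands meta to the azide on the aryl ring.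

One would expect the methyl group on N2 to do nothing special. The forecaster reasoned that the nitro group would pull electron density through the ring and make N2 more electrophilic. It reasoned that N2 would accept electron density from C9, which is probably backwards, as the substituted nitrogen is an azide's nucleophilic end; on the forecaster's premise, an electron-withdrawing group on N2 should reinforce the polarization of this path. Narrower frontier gaps should also make this azide more reactive. A tighter reactant complex was thought to work against the aryl azide. The forecaster concluded that the 3-nitrophenyl member would have the lower barrier, and it guessed a size for the gap.

Unless something else is named, an energy here is an electronic energy at ωB97M-V/def2-TZVP on geometries from B3LYP-D3(BJ)/def2-SVP in the gas phase and a barrier is counted from the complex of the two partners. The blind forecast that the 3-nitrophenyl member would have the lower barrier does not hold: the barrier in electronic energy above the complex of the two partners at ωB97M-V/def2-TZVP//B3LYP-D3(BJ)/def2-SVP in the gas phase for the methyl member, 23.9 kcal/mol, is lower than that for the 3-nitrophenyl member, 25.0 kcal/mol. The blind forecast of 1.5 kcal/mol for the gap by which the 3-nitrophenyl member would lie below the other, both barriers taken in electronic energy above the complex of the two partners at ωB97M-V/def2-TZVP//B3LYP-D3(BJ)/def2-SVP in the gas phase, came out 2.6 kcal/mol too large. Between the two members, the barrier in electronic energy above the complex of the two partners at ωB97M-V/def2-TZVP//B3LYP-D3(BJ)/def2-SVP in the gas phase of the 3-nitrophenyl member lies 1.1 kcal/mol above that of the methyl member.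

Now each transition state. Bond orders are Wiberg bond orders in the IAO basis, at B3LYP-D3(BJ)/def2-SVP. The transition state is early in both members. The bond at the varied atom is N2-C9, and its partner at the other end of the azide is N3-C4. The two members are about the same in the mean share of their change in bond order that the two forming bonds have made, the share of its change in bond order that N2-C9 has made and the share of its change in bond order that N3-C4 has made, all at the transition state. Within the methyl member, at the transition state of the methyl member, N3-C4 and N2-C9 are about equally far along. On how evenly the two bonds change, the synchronicity at the transition state of the 3-nitrophenyl member, 0.86, is smaller than that at the transition state of the methyl member, 0.96.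

At the end of the path, the reaction energy in electronic energy between the minima at the two ends of the path at ωB97M-V/def2-TZVP//B3LYP-D3(BJ)/def2-SVP in the gas phase for the 3-nitrophenyl member, -67.4 kcal/mol, is higher than that for the methyl member, -73.9 kcal/mol.

Last come the barriers on the geometry's own footing. The methyl member has a barrier for the methyl member of 20.8 kcal/mol in electronic energy above the complex of the two partners at B3LYP-D3(BJ)/def2-SVP in the gas phase. The 3-nitrophenyl member has a barrier for the 3-nitrophenyl member of 21.9 kcal/mol in electronic energy above the complex of the two partners at B3LYP-D3(BJ)/def2-SVP in the gas phase.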